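`CC(C)[C@H:2](C(C)(C)C)[C:4](=O)[N:6]=[N+:5]=[N-:3]>>CC(C)[C@H:2](C(C)(C)C)[N:6]=[C:4]=O.[N:5]#[N:3]`

`CC(=O)OC[C@H:2](C(C)C)[C:4](=O)[N:6]=[N+:5]=[N-:3]>>CC(=O)OC[C@H:2](C(C)C)[N:6]=[C:4]=O.[N:5]#[N:3]`

The two reactions shown share their class: either one, taken from left to right as drawn, is a Curtius rearrangement.

In both the tert-butyl member and the acetoxymethyl member, one molecule stands on the left-hand side: an acyl azide, in which the carbonyl carbon C4 is bonded to C2 and to the azide chain N6, N5, N3. Two molecules stand on the right-hand side: an isocyanate, in which N6 is bonded to C2 and to C4, and dinitrogen, made up of N5 and N3. The bond changes are the same in the two reactions. C2-N6 forms, a bond that the left-hand side does not have. C2-C4 breaks, and N6-N5 breaks. Between the atoms that stay bonded, C4-N6 rises to a double bond and N5-N3 rises to a triple bond. The one group that is changed stands on C2, an atom whose bonds change, and it stands there on both sides of each reaction. In the tert-butyl member it is a tert-butyl group, joined to C2 through its quaternary carbon. In the acetoxymethyl member it is an acetoxymethyl group, joined to C2 through its methylene carbon, with the ester oxygen one atom further off.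

Lower means more negative or less positive, and a lower member is named only where the two differ by more than 1.0 kcal/mol; the structures of reactants and products were optimised once, at B3LYP-D3(BJ)/def2-SVP, and their harmonic frequencies come from that level too; the level B3LYP-D3(BJ)/def2-SVP and the gas phase are common to the four reaction energies; one definition serves both members: right-hand side less left-hand side, taken between the separate, relaxed molecules of the two sides; free energy is meant at 298.15 K, with each molecule as an ideal gas at 1 atm; both reactions split one molecule into two; the entropy gained with the new free motion enters only the free energy, with a minus sign. The tert-butyl member has a reaction energy of -46.1 kcal/mol in electronic energy, the acetoxymethyl member one of -45.2 kcal/mol: a difference of 0.9 kcal/mol, too close to call. In free energy, -59.4 kcal/mol is computed as the reaction energy of the tert-butyl member, -57.9 kcal/mol as that of the acetoxymethyl member; the two differ by 1.5 kcal/mol, with the tert-butyl member the lower. Run the acetoxymethyl member's reaction forwards and the tert-butyl member's backwards, on paper: the energy of that exchange is the acetoxymethyl member's reaction energy less the tert-butyl member's. On going from electronic energy to free energy the reaction energy of the tert-butyl member shifts by -13.3 kcal/mol, the one of the acetoxymethyl member by -12.7 kcal/mol; the difference between the two changes by 0.6 kcal/mol, from +0.9 kcal/mol to +1.5 kcal/mol. The count for this class covers 297 pairs built from 203 reactions: 0.4 kcal/mol is the median size of a difference's change, 12.7 kcal/mol that of a reaction energy's shift; in eight pairs out of ten the change is 0.8 kcal/mol or less; ranking is possible in electronic energy for 148 pairs: in free energy the ranking comes out the same in 126, opposite in none, too close to call in 22; this pair was itself counted. In the case of one more pair from this class, take the difference as it stands in electronic energy and use that value in free energy: eight pairs out of ten stay within 0.8 kcal/mol; of the 148 ranked pairs the ranking survives in 126; single reaction energies are shifted at least twice as much, 12.7 kcal/mol against 0.4 kcal/mol in the median; what is measured is the change of the kind of energy, not the error of the harmonic treatment. Carried over unchanged, this pair's difference would be off by 0.6 kcal/mol, within the 0.8 kcal/mol allowed; no ranking can be given in electronic energy; in free energy the tert-butyl member is the lower.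

How often such an estimate holds was counted on some computed cases of the class; for further cases it may hold less often.

For steps of this kind the more reliable ωB97M-V/def2-TZVP puts the electronic reaction energy about 9 kcal/mol lower than B3LYP-D3(BJ)/def2-SVP does.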